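Both reactions use the same carbonyl partner, `CC(=O)OC[CH:8]=[O:7]`, and in both its C8-O7 carbonyl group adds across the two ends of a diene. With the plain diene the reaction is drawn as `[CH2:4]=[CH:3][CH:1]=[CH2:6].CC(=O)OC[CH:8]=[O:7]>>CC(=O)OC[C@@H:8]1[CH2:4][CH:3]=[CH:1][CH2:6][O:7]1`. C4-C8 forms at one end of the diene and C6-O7 at the other. C8-O7, C4-C3 and C1-C6 each drop to a single bond, C3-C1 rises to a double bond, and a six-membered ring closes.

One thing differs. The other diene is `[CH2:4]=[CH:3]/[CH:1]=[CH:6]/COC`: a methoxymethyl group stands on C6 in place of hydrogen. C6 gains a bond in this step, and the group therefore sits directly on a reacting atom, at the end of the diene that meets O7. The two reactions are the hydrogen member and the methoxymethyl member.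

How high is the barrier with each group on C6? For this question, what follows is electronic energy at ωB97M-V/def2-TZVP on geometries from B3LYP-D3(BJ)/def2-SVP in the gas phase, with each barrier counted from the separated molecules, wherever nothing else is named. Between the two dienes, from the hydrogen member to the methoxymethyl member the barrier in electronic energy above the separated molecules at ωB97M-V/def2-TZVP//B3LYP-D3(BJ)/def2-SVP in the gas phase goes down by 4.4 kcal/mol, from 23.5 kcal/mol to 19.1 kcal/mol. A second pair of barriers stands beside these: the barrier in electronic energy above the separated molecules at B3LYP-D3(BJ)/def2-SVP in the gas phase for the hydrogen member, 17.4 kcal/mol, is higher than that for the methoxymethyl member, 12.3 kcal/mol.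

What happens at the substituted atom in each transition state? C6-O7 at the transition state of the hydrogen member, 2.06 Å, is shorter than that bond at the transition state of the methoxymethyl member, 2.12 Å.

And at the other end of the diene? The new bond there appears as C4-C8 measuring 2.04 Å at the transition state of the hydrogen member, against C4-C8 measuring 2.01 Å at the transition state of the methoxymethyl member.

How far have the two new bonds come? Bond orders are Wiberg bond orders in the IAO basis, at B3LYP-D3(BJ)/def2-SVP. The mean share of their change in bond order that the two forming bonds have made at the transition state of the hydrogen member, 41%, and that at the transition state of the methoxymethyl member, 40%, are about the same.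

Which bond is in front in the methoxymethyl member? C4-C8 is further along than C6-O7 at the transition state of the methoxymethyl member.

How evenly do the two bonds change? The synchronicity at the transition state of the methoxymethyl member, 0.78, is smaller than that at the transition state of the hydrogen member, 0.85.

Where on the path does each saddle point lie? The transition state is central in both members.

Where does the step end? The reaction energy in electronic energy between the separate, relaxed molecules of the two sides at ωB97M-V/def2-TZVP//B3LYP-D3(BJ)/def2-SVP in the gas phase for the hydrogen member, -27.8 kcal/mol, is higher than that for the methoxymethyl member, -29.2 kcal/mol.

And the C6-O7 distance at the transition state, how does it stand beside the barrier?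

In this pair the lower barrier in electronic energy above the separated molecules at ωB97M-V/def2-TZVP//B3LYP-D3(BJ)/def2-SVP in the gas phase goes with the longer C6-O7 distance at the transition state.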